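`CC(C)(C)[C@@:1]1(C(F)(F)F)[CH2:7][C:5](=O)[O:2]1>>CC(C)(C)[C:1](C(F)(F)F)=[O:2].O=[C:5]=[CH2:7]`

`O=C(C(F)(F)F)[C@:1]1(C(F)(F)F)[CH2:7][C:5](=O)[O:2]1>>O=[C:5]=[CH2:7].O=C(C(F)(F)F)[C:1](C(F)(F)F)=[O:2]`

Read from left to right, both reactions drawn here are of one class: each is a [2+2] cycloreversion of a beta-lactone to a ketene and a carbonyl compound.

One group on C1 is all that changes between the two drawings: the tert-butyl member carries a tert-butyl group there, the trifluoroacetyl member a trifluoroacetyl group. Each reactant is a four-membered lactone ring. Going round it, C1 is joined to C7, a methylene carbon; C7 to C5, the carbonyl carbon of the lactone; C5 to the ring oxygen O2; and O2 back to C1. C1 has no hydrogen: beside its ring bonds it holds the varied group and a trifluoromethyl group, and that trifluoromethyl group is present in both members.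

In both reactions the same two ring bonds break, C7-C1 and O2-C5, and no new bond forms between atoms that were apart. C7-C5 rises to a double bond. C1-O2 rises to a double bond as well.

The varied group sits directly on C1, a reacting atom, and none of its own bonds changes as drawn. In the tert-butyl member the atom attached to C1 is a carbon carrying three methyl groups; in the trifluoroacetyl member it is a ketone carbon carrying a trifluoromethyl group.

C5 and C7 leave as ketene in both reactions, with the exocyclic oxygen still on C5. C1 and O2 become the carbonyl group of the other product, which keeps both groups of C1: a ketone bearing a tert-butyl and a trifluoromethyl group from the tert-butyl member, and from the trifluoroacetyl member a diketone with its two carbonyl groups adjacent, each bearing a trifluoromethyl group.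

Gaps of 1.0 kcal/mol or less are left uncalled; both kinds of energy rest on the geometries computed at B3LYP-D3(BJ)/def2-SVP, and the harmonic frequencies are computed there too; either member's barrier starts from the reactant at its lowest located minimum; the level B3LYP-D3(BJ)/def2-SVP and the gas phase hold for every barrier here; a free energy here means 298.15 K and an ideal gas at 1 atm for every molecule.

For the tert-butyl member the barrier in electronic energy is 54.7 kcal/mol, for the trifluoroacetyl member it is 52.6 kcal/mol; the trifluoroacetyl member's is the lower by 2.1 kcal/mol.

The barriers in free energy are 51.4 kcal/mol for the tert-butyl member and 48.8 kcal/mol for the trifluoroacetyl member: the trifluoroacetyl member has the lower one, by 2.6 kcal/mol.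

Going from electronic energy to free energy, the barrier of the tert-butyl member moves by -3.3 kcal/mol, that of the trifluoroacetyl member by -3.8 kcal/mol: the gap (the trifluoroacetyl member's barrier less the tert-butyl member's) goes from -2.1 kcal/mol to -2.6 kcal/mol and so moves by 0.5 kcal/mol.

Taking the counted pairs of the class together, 170 pairs of 138 reactions, a single barrier moves by a median of 3.4 kcal/mol, the gap of a pair by a median of 0.5 kcal/mol, signs left aside; eight of ten gaps keep within 0.8 kcal/mol; among the 129 pairs with a called gap in electronic energy the order is the same in free energy for 115, the other way round for none and too close to call for 14; this pair is among those counted.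

When a further pair of the class is taken up, the gap in free energy is usually found within 0.8 kcal/mol of the gap in electronic energy; the barriers themselves move at least twice as far: 3.4 kcal/mol in the median against 0.5 kcal/mol; how true the harmonic treatment is lies outside these numbers.

This pair's gap moves by 0.5 kcal/mol, within the 0.8 kcal/mol that eight of ten keep; the order of the two holds, with the trifluoroacetyl member the lower in electronic energy as in free energy.

How often such an estimate holds was counted on some computed cases of the class; for further cases it may hold less often.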